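Note to self on `O=[C:6]([NH2:8])[N:9]1[O:2][CH2:1]1>>[O:2]=[CH2:1].O=[C:6]=[N:9][NH2:8]`. What the forecaster could see: the drawn structures of `NC(=O)N1CO1`, `C=O` and `NN=C=O`, the list of bonds that change, the level and the medium. What it could not see: any number of the calculation.

Reading the drawings myself. The reactant has a three-membered ring made of C1, O2 and N9. N9 also carries the carbonyl carbon C6, and C6 carries the amino nitrogen N8. On the product side C1 and O2 make up one molecule, and C6, N9 and N8 sit in the other. C1-N9 breaks, N9-O2 breaks, C6-N8 breaks, and N9-N8 forms.

Now the forecast. The forecaster reasoned that loss of both ring partners would leave N9 short of electrons, and that the amino group would shift from C6 to N9 to make up for it. It thought that an amino group should be good at such a shift because its lone pair could support positive character at the receiving nitrogen. For the barrier, the forecaster argued that the ring nitrogen-oxygen bond would be weak and would act as the trigger, and that the products should offer a good driving force. Against that, it reasoned that three bonds breaking against one forming should keep the barrier from being small. For the geometry, the forecaster pictured the amino shift as partly done at the saddle point, so that C6-N8 would be stretched beyond an amide value and N9-N8 would still be long. The forecaster judged that bond breaking would be far on and bond making moderately on, and it concluded that the transition state should be central.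

The saddle point and the energies are the RGD1 data set's: electronic energies at B3LYP-D3/TZVP in the gas phase, each side as the set optimised it, each molecule on its own. The set assigned the saddle point to this reaction with a trained classifier and reports no path followed from it at a DFT level. Bond orders (Wiberg, IAO basis) and IAO charges are ours, at B3LYP-D3(BJ)/def2-SVP on the set's geometries.

The migrating amino group is the place to look at the saddle point. The optimised structure has an N9-N8 distance of 1.99 Å at the transition state. The forecast of 2.00 Å for N9-N8 came out 0.01 Å too long, which counts as a hit. The bond that N8 gives up comes out with a C6-N8 distance of 1.47 Å. On that length: the forecast of 1.70 Å for C6-N8 came out 0.23 Å too long. The bond orders of the same pair read an N9-N8 bond order of 0.42 and a C6-N8 bond order of 0.85.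

Next the ring. The saddle point shows a C1-N9 distance of 1.88 Å and an N9-O2 distance of 2.10 Å. In bond orders, the bond order of N9-O2 at the transition state, 0.31, is smaller than that of C1-N9, 0.42. The two atoms that make up `[CH2:1]=[O:2]` have a C1-O2 bond order of 1.52 at the transition state, and on the other fragment there is an N9-C6 bond order of 1.29.

How far has each bond come? For the ring: C1-N9 has made 57% of its change in bond order, and N9-O2 has made 67% of its change in bond order. For the shift: N9-N8 has made 39% of its change in bond order, and C6-N8 has made 29% of its change in bond order. Ring against shift, pair by pair: C1-N9 is further along than N9-N8 at the transition state, and at the transition state, C6-N8 is less advanced than N9-O2. Over all four, on average the four forming and breaking bonds stand at 48% of their change in bond order at the transition state. As to where the saddle point stands: the blind forecast that the transition state would be central holds: this is a central transition state.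

Energies to finish. Reactant against products, the calculation gives a -0.9 kcal/mol reaction energy. In electronic energy at this level, the separate products offer less driving force than the forecaster expected. For the back reaction there is a reverse barrier above the separate products that comes to 45.8 kcal/mol. In the forward direction the saddle point stands for a barrier of 45.0 kcal/mol above the reactant. The blind forecast of 33.0 kcal/mol for the barrier came out 12.0 kcal/mol too low.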